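The drawing comes first: `c1cc([C:3]#[N+:6][N-:4][C:2]2=[C:9]([CH3:10])CCC2)ccn1>>c1cc(/[CH:3]=[N:6]/[N:4]=[C:2]2/CCC[C:9]2=[CH2:10])ccn1`. On the left, C3 carries a pyridine ring and is drawn triple-bonded to N6, which bears the positive charge. N4 bears the negative charge and sits on C2. C2 is double-bonded to C9, and C9 carries a methyl group, with C10 as its carbon and H10 as one of its hydrogens. The all-carbon ring has five members.

What has to change? H10-C10 breaks and H10-C3 forms, so one hydrogen passes from one end of the chain to the other. C10-C9 rises to a double bond, C2-N4 rises to a double bond, and C9-C2 drops to a single bond. N6-C3, drawn triple on the left, is drawn double on the right.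

The step drawn here, read from left to right, is a [1,6] shift of hydrogen from a methyl group, cis to the dipole on the far carbon of the vinyl group, to the nitrile carbon of an N-vinyl nitrile imine, giving an azine. This shift is one of two rival steps of this nitrile imine, and this calculation does not show it to beat the other, ring closure to a 4H-pyrazole.

A sceptic asks three things of any barrier quoted for this shift. How high is the saddle point? From which minimum is it counted? And does the figure stay put when the level changes? These questions need agreed terms before they need a number: unless something else is named, barriers are counted from the reactant at its lowest located minimum and given in electronic energy, in the gas phase, at ωB97M-V/def2-TZVP//B3LYP-D3(BJ)/def2-SVP.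

For this saddle point, the calculation finds a 26.5 kcal/mol barrier at ωB97M-V/def2-TZVP//B3LYP-D3(BJ)/def2-SVP in the gas phase, in electronic energy, above the reactant at its lowest located minimum. What does the count give from the structure at the foot of the path itself? The minimum at the reactant end of the path is a starting point of its own, and from it the same saddle point carries a 24.1 kcal/mol barrier at ωB97M-V/def2-TZVP//B3LYP-D3(BJ)/def2-SVP in the gas phase, in electronic energy, above the minimum at the reactant end of the path.

Now keep the geometries and change the level. What becomes of the figure? In the calculation, on the geometries optimised at B3LYP-D3(BJ)/def2-SVP, the saddle point's and those of the minima on both sides, the barrier in electronic energy above the reactant at its lowest located minimum in the gas phase comes to 26.3 kcal/mol at B3LYP-D3(BJ)/def2-SVP, 28.4 kcal/mol at M06-2X/6-31G(d), 26.4 kcal/mol at ωB97X-D/def2-SVP and 26.5 kcal/mol at ωB97M-V/def2-TZVP.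

Set against the level of the geometries, what does each switch amount to? For the first comparison, in electronic energy in the gas phase, the change from B3LYP-D3(BJ)/def2-SVP to M06-2X/6-31G(d)//B3LYP-D3(BJ)/def2-SVP raises the barrier, counted from the reactant at its lowest located minimum, by 2.1 kcal/mol. For the second, in electronic energy in the gas phase, the change from B3LYP-D3(BJ)/def2-SVP to ωB97X-D/def2-SVP//B3LYP-D3(BJ)/def2-SVP moves the barrier, counted from the reactant at its lowest located minimum, by 0.1 kcal/mol: the two values count as about the same.

What remains to ask is where the step leads. It ends in the azine `[CH2:10]=[C:9]1CCC/[C:2]1=[N:4]/[N:6]=[CH:3]/c1ccncc1`, with C10 as a methylene end. The shift has a reaction energy of -30.8 kcal/mol at ωB97M-V/def2-TZVP//B3LYP-D3(BJ)/def2-SVP in the gas phase, in electronic energy, between the minima at the two ends of the path. The step also has a reaction energy of -23.6 kcal/mol at B3LYP-D3(BJ)/def2-SVP in the gas phase, in electronic energy, between the minima at the two ends of the path.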